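Let us put the step on the board and take our time with it: `C/[CH:5]=[CH:7]/[CH2:3][CH2:9]/[CH:6]=[CH:2]/c1cccc(C#N)c1>>C[C@@H:5]([CH:7]=[CH2:3])[C@H:2](c1cccc(C#N)c1)[CH:6]=[CH2:9]`. The forecaster thought about what the product gives up: the aryl ring would lose its conjugation with an alkene, and two terminal vinyl groups would stand where two disubstituted alkenes stood. It judged that the step should be roughly thermoneutral or slightly uphill.

The step drawn here, read from left to right, is a Cope rearrangement.

Let us read the atoms off the drawing before we go on. C5 carries the methyl group. C2 carries the aryl ring with its cyano group. C3 and C9 are the two methylenes joined in the middle of the chain. C5-C2 forms and C3-C9 breaks. C7-C3 rises to a double bond, and C9-C6 rises to a double bond. C5-C7 drops to a single bond, and C6-C2 drops to a single bond. We end with a vinyl group on C5 and another on C2, and those two carbons now stand next to each other.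

Now we follow the forecaster's path to a barrier. The forecaster reasoned that a boat should cost more than a chair. The forecaster expected the aryl group to recover some of that cost by stabilizing radical character at C2. It judged that a boat penalty and a smaller aryl recovery would fix the barrier.

Then come the two bonds in the ring. The forecaster expected both C3-C9 and C5-C2 to be long at the transition state. It reasoned that the boat would keep the ends of the ring apart. The forecaster argued that a step close to thermoneutral should push the transition state toward the centre of the path. It concluded that the transition state would be central.

Let us turn to the calculation. For everything from here on, the level is ωB97M-V/def2-TZVP//B3LYP-D3(BJ)/def2-SVP in the gas phase, the energies are given in electronic energy and a barrier is counted from the minimum at the reactant end of the path, unless something else is named. The transition state computed for this step is a boat; the chair lies lower in energy. The saddle point has a single imaginary frequency of 372i cm-1.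

How high is it? Level after level on the same structures (the saddle point and the minima on both sides, from B3LYP-D3(BJ)/def2-SVP), the barrier in electronic energy above the minimum at the reactant end of the path in the gas phase reads 39.1 kcal/mol at B3LYP-D3(BJ)/def2-SVP, 46.6 kcal/mol at M06-2X/6-31G(d), 48.1 kcal/mol at ωB97X-D/def2-SVP, 47.3 kcal/mol at ωB97X-D/def2-TZVP and 47.1 kcal/mol at ωB97M-V/def2-TZVP. The blind forecast of 38.0 kcal/mol for the barrier in electronic energy above the minimum at the reactant end of the path at ωB97M-V/def2-TZVP//B3LYP-D3(BJ)/def2-SVP in the gas phase was 9.1 kcal/mol too low.

Next we take the bond that breaks. The chain starts with C3-C9 measuring 1.55 Å at the reactant end of the path, and at the saddle point we meet C3-C9 measuring 2.43 Å at the transition state. The forecast of 2.12 Å for C3-C9 was 0.31 Å too short.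

On the other side of the ring, the new bond ends with C5-C2 measuring 1.57 Å at the product end of the path, and the optimised structure has C5-C2 measuring 2.34 Å at the transition state. For this bond, the forecast of 2.25 Å for C5-C2 was 0.09 Å too short, which counts as a hit. Set side by side, C3-C9 at the transition state, 2.43 Å, is longer than C5-C2, 2.34 Å.

How far has each bond come at that point? For this question, the bond orders are of Wiberg's kind, in the IAO basis and the charges are IAO charges, at B3LYP-D3(BJ)/def2-SVP. The bond that forms stands at a C5-C2 bond order of 0.34 at the transition state, and the bond that breaks stands at a C3-C9 bond order of 0.27. Along the two flanks of the ring we find a C7-C3 bond order of 1.55 and a C9-C6 bond order of 1.58. Beside them stand a C5-C7 bond order of 1.41 and a C6-C2 bond order of 1.36.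

Now we put these on a scale. C5-C2 has made 36% of its change in bond order, and C3-C9 has made 73% of its change in bond order. On average the two forming and breaking bonds stand at 54% of their change in bond order. The two bonds come with a synchronicity of 0.66 at the transition state. In the motion across the saddle point, of the stretching of the two forming and breaking bonds in the imaginary mode, C5-C2 makes up 48%. The path has a single stage, and along the path C5-C2 lags behind C3-C9.

As for the place of the saddle point on the path, the blind forecast that the transition state would be central holds: the transition state is central.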